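I start with what is drawn. The diene is `C[C:5]([CH:3]=[CH2:6])=[CH2:4]`. C5 carries a methyl group and sits between C3 and C4. C6 and C4 are the two methylene ends. Its partner is `O=C[C:1](Cl)=[CH2:2]`. C1 carries a chlorine atom and an aldehyde group. C2 is a plain methylene end.

Now the product, `C[C:5]1=[CH:3][CH2:6][C@:1](Cl)(C=O)[CH2:2][CH2:4]1`. I read which atoms are joined. C6-C1 forms. C4-C2 forms. That makes two new bonds, and they close a six-membered carbocycle. C3-C5 rises to a double bond. C6-C3 drops to a single bond. C5-C4 drops to a single bond. C1-C2 drops to a single bond. C1 ends up with four different neighbours: chlorine, the aldehyde carbon, C6 and C2. The methyl group on C5 stays on the remaining double bond.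

I commit to one step. At the saddle point the reacting atoms form a ring of six atoms. The diene is s-cis there, and the approach is endo. The saddle point and the minima on both sides were optimised at B3LYP-D3(BJ)/def2-SVP. Every other level is a single point on those structures.

What is open? How high is the barrier? How does the number differ when I exchange the level and keep the structures?

I need a convention before any energy: barriers are counted from the separated molecules; unless something else is named they are given in electronic energy, in the gas phase, at B3LYP-D3(BJ)/def2-SVP.

Shifts come ahead of the barriers. I take the levels one name after another. Going to the Minnesota level, in electronic energy in the gas phase, the change from B3LYP-D3(BJ)/def2-SVP to M06-2X/def2-TZVP//B3LYP-D3(BJ)/def2-SVP raises the barrier, counted from the separated molecules, by 6.7 kcal/mol. The next name shares that triple-zeta basis set, and here in electronic energy in the gas phase, the change from B3LYP-D3(BJ)/def2-SVP to PBE0-D3(BJ)/def2-TZVP//B3LYP-D3(BJ)/def2-SVP raises the barrier, counted from the separated molecules, by 1.2 kcal/mol. The remaining level keeps the basis set of the geometry, and in electronic energy in the gas phase, the change from B3LYP-D3(BJ)/def2-SVP to ωB97X-D/def2-SVP//B3LYP-D3(BJ)/def2-SVP raises the barrier, counted from the separated molecules, by 4.4 kcal/mol.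

Now the barriers themselves, in that order. My reference is the geometry's own value, a 6.6 kcal/mol barrier in electronic energy above the separated molecules at B3LYP-D3(BJ)/def2-SVP in the gas phase. For the same saddle point the calculation gives a 13.3 kcal/mol barrier in electronic energy above the separated molecules at M06-2X/def2-TZVP//B3LYP-D3(BJ)/def2-SVP in the gas phase. Next comes a 7.8 kcal/mol barrier in electronic energy above the separated molecules at PBE0-D3(BJ)/def2-TZVP//B3LYP-D3(BJ)/def2-SVP in the gas phase. The list closes with an 11.0 kcal/mol barrier in electronic energy above the separated molecules at ωB97X-D/def2-SVP//B3LYP-D3(BJ)/def2-SVP in the gas phase.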